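`CC(C)(C)[N:4]=[N+:2]=[N-:9].COC[CH:8]=[CH2:6]>>COC[C@H:8]1[N:4](C(C)(C)C)[N:2]=[N:9][CH2:6]1`

`c1ccc(C[N:4]=[N+:2]=[N-:9])cc1.COC[CH:8]=[CH2:6]>>COC[C@H:8]1[N:4](Cc2ccccc2)[N:2]=[N:9][CH2:6]1`

Each of the two reactions drawn here, read from left to right, is a 1,3-dipolar cycloaddition of an azide to an alkene.

The tert-butyl member and the benzyl member share one alkene partner, allyl methyl ether, whose terminal double bond C8-C6 carries a methoxymethyl group on C8 and two hydrogens on C6. They also share the azide unit, a chain of three nitrogen atoms, N4, N2 and N9, drawn with a formal positive charge on the middle atom N2 and a formal negative charge on the terminal atom N9. Two bonds form in each reaction: N4-C8 joins the substituted azide nitrogen to the substituted alkene carbon, and N9-C6 joins the terminal azide nitrogen to the methylene carbon of the alkene. No bond is drawn as breaking. The double bond C8-C6 drops to a single bond, and N4-N2 drops to a single bond as well. N2-N9 is drawn as a double bond in the azide and in the product. The one group that is changed stands on N4: in the tert-butyl member, N4 carries a carbon bonded to three methyl groups; in the benzyl member, it carries a methylene carbon bonded to a phenyl ring. This group sits directly on an atom that gains a new bond. Each product is a triazoline, a five-membered ring of N4, N2, N9, C6 and C8, with the methoxymethyl group on C8 and the varied group on N4.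

The geometries come from B3LYP-D3(BJ)/def2-SVP for both kinds of energy, the harmonic frequencies from the same level; both members' barriers are counted from the separated molecules; two barriers that lie 1.0 kcal/mol or less apart count as too close to call; the barriers are told at B3LYP-D3(BJ)/def2-SVP, in the gas phase, all of them; 298.15 K and 1 atm, ideal gas, are the conditions of the free energies; from two separated molecules a barrier in free energy also counts the free motion that is lost when the two move as one at the saddle point, which the electronic energy leaves out.

In electronic energy, the tert-butyl member has a barrier of 12.3 kcal/mol and the benzyl member one of 10.2 kcal/mol; the gap is 2.1 kcal/mol, and the lower barrier is the benzyl member's.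

The tert-butyl member comes to a barrier of 26.5 kcal/mol in free energy, the benzyl member to one of 25.7 kcal/mol; with 0.8 kcal/mol between the two, the barriers are too close to call.

From electronic energy to free energy the tert-butyl member's barrier moves by +14.2 kcal/mol and the benzyl member's by +15.5 kcal/mol; the gap, the benzyl member's barrier less the tert-butyl member's, goes from -2.1 kcal/mol to -0.8 kcal/mol: a move of 1.3 kcal/mol.

Across 490 counted pairs of 505 reactions in this class, barriers move by 13.8 kcal/mol in the median, gaps by 0.5 kcal/mol, each taken without its sign; in eight of ten pairs the gap moves by 1.0 kcal/mol at most; among the 278 pairs with a called gap in electronic energy the order is the same in free energy for 222, the other way round for none and too close to call for 56; the count holds this pair too.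

With a further pair of the class in view, carry the gap over from electronic energy to free energy unchanged and allow 1.0 kcal/mol, which covers eight cases of ten; a single barrier is another matter: its median move, 13.8 kcal/mol, is at least twice the gap's, 0.5 kcal/mol; the 1.0 kcal/mol comes from the spread of the gaps' moves and holds nothing of the error of the harmonic treatment.

With 1.3 kcal/mol, the move of this pair's gap lies beyond the 1.0 kcal/mol that eight of ten keep; the benzyl member has the lower barrier in electronic energy; in free energy the two are too close to call.

How often such an estimate holds was counted on some computed cases of the class; for further cases it may hold less often.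

B3LYP-D3(BJ)/def2-SVP puts the electronic barriers too low: on the same geometries ωB97M-V/def2-TZVP gives 19.5 kcal/mol for the tert-butyl member and 17.7 kcal/mol for the benzyl member.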